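Two molecules are drawn, a phenyl ketone that ends in a ketene group and a terminal alkyne that carries a methylthio group: `c1ccc([C:7]([CH:2]=[C:10]=[O:8])=[O:6])cc1.CS[C:5]#[CH:9]>>CS[c:5]1[o:6][c:7](-c2ccccc2)[cH:2][c:10](=[O:8])[cH:9]1`. As drawn, from left to right, this step is a [4+2] cycloaddition of an alpha-oxoketene with an alkyne to a 4H-pyran-4-one. In `c1ccc([C:7]([CH:2]=[C:10]=[O:8])=[O:6])cc1` the phenyl ring sits on C7, which holds the oxygen O6 by a double bond. Next along the chain comes C2 with one hydrogen, and then C10, the ketene carbon, double-bonded to both C2 and O8. That gives an unbroken chain of four atoms, O6, C7, C2 and C10, with an oxygen at one end and the ketene carbon at the other. In `CS[C:5]#[CH:9]` the sulfur of the methylthio group sits directly on C5, one end of the triple bond, and the other end, C9, carries a hydrogen. No bond of the phenyl ring or of the methylthio group changes between the two sides. Two bonds form, and they join the ends of the chain to the ends of the alkyne: O6-C5 forms between the carbonyl oxygen and the sulfur-bearing carbon, and C10-C9 forms between the ketene carbon and the carbon with the hydrogen. Inside the chain the double bonds shift by one place: O6-C7 drops to a single bond, C7-C2 rises to a double bond, and C2-C10 drops to a single bond. C5-C9 drops from a triple to a double bond. No bond breaks outright, and every atom of both molecules ends up in the one product. What is new in the product is a six-membered ring with one oxygen in it, closed by those two bonds. O6 now stands between C5 and C7 as the ring oxygen, C5 carries the methylthio group, C7 the phenyl ring, and C10 holds O8 as the ring's carbonyl group, with C2 and C9 each keeping a hydrogen. On geometries from B3LYP-D3(BJ)/def2-SVP throughout: electronic energies in the gas phase, with barriers from the separated molecules. The barrier of this step: 11.4 kcal/mol at B3LYP/def2-SVP; 5.2 kcal/mol at B3LYP-D3(BJ)/def2-SVP; the move, -6.2 kcal/mol. For that change the class's median is -5.9 kcal/mol over 47 steps computed alike; eight of ten lie between -7.9 kcal/mol and -5.5 kcal/mol; this step lies inside that span. The barrier at B3LYP/def2-SVP with the class's median added came within 2.0 kcal/mol of the barrier at B3LYP-D3(BJ)/def2-SVP in eight of ten or more of these steps: allow for as much on a next step of the class. For this step too the sum came within the allowance: 5.5 kcal/mol, 0.3 kcal/mol from its barrier at B3LYP-D3(BJ)/def2-SVP. This step's barrier is better taken from ωB97M-V/def2-TZVP, which on the same geometries gives 13.2 kcal/mol.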